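Let us put the step on the board: `C=CCN1C(=O)[CH:2]=[CH:10]C1=O.C[C:7](=[O:6])[O:3][OH:9]>>C=CCN1C(=O)[C@H:2]2[C@@H:10](C1=O)[O:9]2.C[C:7]([OH:6])=[O:3]`. C2-O9 forms, C10-O9 forms and H9-O6 forms, while O9-H9 breaks and O9-O3 breaks. C2-C10 drops to a single bond. On the other fragment, O3-C7 rises to a double bond and C7-O6 drops to a single bond. C2, C10 and O9 make up a three-membered ring in `C=CCN1C(=O)[C@H:10]2[O:9][C@H:2]2C1=O`, and `C[C:7](=[O:3])[OH:6]` carries the former H9 on O6. C2 and C10 stay in their five-membered ring, and the alkene in the side chain on nitrogen carries no label and stays as drawn on both sides.

As drawn, from left to right, this step is an epoxidation of an alkene by a peracid (the Prilezhaev reaction).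

We have one set of geometries for this step: the saddle point and the minima on both sides are optimised at B3LYP-D3(BJ)/def2-SVP, and each other level is a single point on those geometries. What barrier does each level give for this one saddle point? How far, and in which direction, does each barrier stand from the barrier at the geometry's own level? And what reaction energy does each level give?

Unless something else is named, barriers are counted from the separated molecules and given in electronic energy, in the gas phase, at B3LYP-D3(BJ)/def2-SVP.

At the geometry's own level, the step has a barrier of 15.8 kcal/mol at B3LYP-D3(BJ)/def2-SVP in the gas phase, in electronic energy, above the separated molecules. Keeping the same basis set, we write down a barrier of 20.4 kcal/mol at B3LYP/def2-SVP//B3LYP-D3(BJ)/def2-SVP in the gas phase, in electronic energy, above the separated molecules. Another functional on that basis set brings a barrier of 26.3 kcal/mol at ωB97X-D/def2-SVP//B3LYP-D3(BJ)/def2-SVP in the gas phase, in electronic energy, above the separated molecules. Now a different functional and a different basis set: the calculation has a barrier of 30.6 kcal/mol at M06-2X/6-31G(d)//B3LYP-D3(BJ)/def2-SVP in the gas phase, in electronic energy, above the separated molecules. Keeping that functional and changing the basis set, we arrive at a barrier of 30.6 kcal/mol at M06-2X/6-311+G(d,p)//B3LYP-D3(BJ)/def2-SVP in the gas phase, in electronic energy, above the separated molecules. The last entry on the board is a barrier of 28.5 kcal/mol at ωB97M-V/def2-TZVP//B3LYP-D3(BJ)/def2-SVP in the gas phase, in electronic energy, above the separated molecules.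

Now the reaction energies, in the same order. The geometry's own level gives a reaction energy of -42.1 kcal/mol at B3LYP-D3(BJ)/def2-SVP in the gas phase, in electronic energy, between the separate, relaxed molecules of the two sides. Beside it we write a reaction energy of -41.7 kcal/mol at B3LYP/def2-SVP//B3LYP-D3(BJ)/def2-SVP in the gas phase, in electronic energy, between the separate, relaxed molecules of the two sides. The next entry is a reaction energy of -47.8 kcal/mol at ωB97X-D/def2-SVP//B3LYP-D3(BJ)/def2-SVP in the gas phase, in electronic energy, between the separate, relaxed molecules of the two sides. Then comes a reaction energy of -48.1 kcal/mol at M06-2X/6-31G(d)//B3LYP-D3(BJ)/def2-SVP in the gas phase, in electronic energy, between the separate, relaxed molecules of the two sides. After that the board has a reaction energy of -49.0 kcal/mol at M06-2X/6-311+G(d,p)//B3LYP-D3(BJ)/def2-SVP in the gas phase, in electronic energy, between the separate, relaxed molecules of the two sides. The calculation closes this column with a reaction energy of -44.2 kcal/mol at ωB97M-V/def2-TZVP//B3LYP-D3(BJ)/def2-SVP in the gas phase, in electronic energy, between the separate, relaxed molecules of the two sides.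

Back to the barriers, and to the shifts against the geometry's own level. The dispersion term has its own entry: at B3LYP-D3(BJ)/def2-SVP, in electronic energy, the D3(BJ) dispersion term lowers the barrier, counted from the separated molecules, by 4.6 kcal/mol. We take the remaining levels in the order we used. For the level on the reference's basis set, with B3LYP-D3(BJ)/def2-SVP as the reference, ωB97X-D/def2-SVP//B3LYP-D3(BJ)/def2-SVP gives a barrier, counted from the separated molecules, that is 10.5 kcal/mol higher, in electronic energy in the gas phase. Next on the board, with B3LYP-D3(BJ)/def2-SVP as the reference, M06-2X/6-31G(d)//B3LYP-D3(BJ)/def2-SVP gives a barrier, counted from the separated molecules, that is 14.8 kcal/mol higher, in electronic energy in the gas phase. With the other basis set for that functional, with B3LYP-D3(BJ)/def2-SVP as the reference, M06-2X/6-311+G(d,p)//B3LYP-D3(BJ)/def2-SVP gives a barrier, counted from the separated molecules, that is 14.8 kcal/mol higher, in electronic energy in the gas phase. And for the final entry, with B3LYP-D3(BJ)/def2-SVP as the reference, ωB97M-V/def2-TZVP//B3LYP-D3(BJ)/def2-SVP gives a barrier, counted from the separated molecules, that is 12.7 kcal/mol higher, in electronic energy in the gas phase.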